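The bonds at issue lie between the labelled atoms of `CCC[C@H:3]1[CH2:8][C:2](=O)[CH2:6]1>>CCC[CH:3]=[CH2:6].O=[C:2]=[CH2:8]`. The step drawn here, read from left to right, is a [2+2] cycloreversion of a cyclobutanone to a ketene and an alkene. C8-C3 and C6-C2 are the two bonds that break. C8-C2 rises to a double bond, and C3-C6 rises to a double bond. The reactant `CCC[CH:3]1[CH2:8][C:2](=O)[CH2:6]1` is a cyclobutanone, its four-membered ring running through C2, C8, C3 and C6. C2 is the carbonyl carbon, bonded to the oxygen and to the methylene carbons C8 and C6. C3, joined to both of those methylene carbons, carries one hydrogen and a propyl chain. No other ring atom carries a carbon chain. Two molecules stand on the product side. The alkene `[CH2:6]=[CH:3]CCC` keeps the propyl chain on C3, with C6 as its methylene end. The ketene `[CH2:8]=[C:2]=O` has C8 as its methylene end. Electronic energies in the gas phase are used throughout; by reaction energy is meant the difference between the separate, relaxed molecules of the two sides; one set of geometries, optimised at B3LYP-D3(BJ)/def2-SVP, serves both levels. This step's reaction energy reads 24.6 kcal/mol at M06-2X/def2-TZVP and 26.8 kcal/mol at ωB97M-V/def2-TZVP, a shift of +2.2 kcal/mol. Within the class, over 53 counted steps, shifts run from +2.0 kcal/mol to +2.7 kcal/mol in eight cases of ten, with a median of +2.3 kcal/mol; this step is among those counted and lies inside that span. As to a further step of the class, add 2.3 kcal/mol to the value at M06-2X/def2-TZVP, and the result estimates that step's reaction energy at ωB97M-V/def2-TZVP, give or take 0.4 kcal/mol, that span's farthest reach from its median; such a margin covers the move from one level to the other and says nothing of the error left at the second. Applied to this step, the rule turns 24.6 kcal/mol into 26.9 kcal/mol (plus 2.3 kcal/mol); at ωB97M-V/def2-TZVP the calculation gives 26.8 kcal/mol, a gap of 0.1 kcal/mol, inside the margin.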